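`Oc1[nH]c[n:5][cH:3]1`

A hydroxyl group sits on the ring carbon next to C3, and the other neighbour of that carbon is a ring nitrogen with a hydrogen of its own: `Oc1[nH]c[n:5][cH:3]1>>Oc1[nH][cH+][nH:5][c-:3]1`. A hydrogen-nitrogen bond forms and a carbon-hydrogen bond breaks: this step and the other members of its class, steps that start from one molecule, taken from two public data sets and computed anew, share this pattern of bonds. In the steps of one class the same bonds change and the same ones share an atom; the members have at most 9 non-hydrogen atoms. The reactant is a hydroxyimidazole: a five-membered ring of three carbons and two nitrogens, drawn with no formal charges. C3 carries H3. Its neighbour on the side away from the hydroxyl-bearing carbon is N5, the second ring nitrogen, which has no hydrogen in the reactant. The other ring neighbour of N5 is the carbon between the two nitrogens, and that carbon bears a hydrogen of its own. C3 and N5 are joined directly, so H3 passes between two adjacent ring atoms within one molecule: C3-H3 breaks and N5-H3 forms. What is new in the product is a pair of formal charges and a hydrogen on N5. Both ring nitrogens now carry a hydrogen; C3 bears no hydrogen and is drawn with a negative charge, and the carbon between the nitrogens is drawn with a positive charge. Geometries from B3LYP-D3(BJ)/def2-SVP; on them electronic energies in the gas phase, barriers from the minimum at the reactant end of the path. At M06-2X/def2-TZVP this step's barrier is 83.3 kcal/mol, at ωB97M-V/def2-TZVP 83.0 kcal/mol: a move by -0.3 kcal/mol. The 223 steps of its class computed alike show -1.2 kcal/mol in the median for that change, eight of ten between -2.5 kcal/mol and 0.0 kcal/mol: this step lies inside that span. Here the allowance outweighs the class's median move, -1.2 kcal/mol; for a next step computed alike expect the barrier at ωB97M-V/def2-TZVP within 1.3 kcal/mol of its barrier at M06-2X/def2-TZVP plus the class's median: the sum lay that near in eight of ten or more of the steps counted. This step itself: 83.3 kcal/mol at M06-2X/def2-TZVP against 83.0 kcal/mol at ωB97M-V/def2-TZVP, 0.3 kcal/mol apart; with the median added 82.1 kcal/mol, 0.9 kcal/mol apart: within the allowance; for this one step adding the median widens the miss. This step is itself among the 223 steps counted.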